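Bonds to make in `[CH:7]#[N+:1][O-:9].c1coc([CH:5]=[S:3])n1>>c1coc([C@@H:5]2[O:9][N:1]=[CH:7][S:3]2)n1`: C7-S3 and O9-C5. No bond breaks outright as drawn, but S3-C5 drops to a single bond, and C7-N1 goes from a triple bond on the left to a double bond on the right.

Reading the left partner: a chain of three atoms, C7, N1 and O9, with a formal positive charge on N1 and a formal negative charge on O9. C7 carries one hydrogen. Reading the right partner: S3 is doubly bound to C5, and C5 carries one hydrogen and the oxazole ring, joined through the ring carbon between that ring's oxygen and nitrogen.

In the product, C7 is bound to S3 and O9 to C5, and the new ring holds five atoms: C5, O9, N1, C7, S3. In that ring N1 sits between C7 and O9, S3 sits between C7 and C5, and C7-N1 is the one double bond. C5 ends up with four different groups: hydrogen, O9, S3 and the oxazole ring.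

As drawn, from left to right, this step is a 1,3-dipolar cycloaddition of a nitrile oxide to a thiocarbonyl group.

Conventions to pin down for these notes: energies are given in electronic energy at B3LYP-D3(BJ)/def2-SVP in the gas phase, unless something else is named, and a barrier is counted from the complex of the two partners. For the bonds, the charges are IAO charges and the bond orders are of Wiberg's kind, in the IAO basis.

Note to self: the atoms to look at on the path are C7, S3, O9 and C5. At 26% of the stretch of the path in which the bonds change the electronic energy at B3LYP-D3(BJ)/def2-SVP in the gas phase is 6.1 kcal/mol above the complex of the two partners, with C7-S3 at 2.44 Å (bond order 0.25), O9-C5 at 2.56 Å (0.13).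

Where does the transition state lie? The transition state lies at 31% of the stretch of the path in which the bonds change. The climb to it comes out as a barrier in electronic energy above the complex of the two partners at B3LYP-D3(BJ)/def2-SVP in the gas phase that comes to 6.3 kcal/mol. Next to it stands a barrier in electronic energy above the complex of the two partners at ωB97M-V/def2-TZVP//B3LYP-D3(BJ)/def2-SVP in the gas phase that comes to 8.7 kcal/mol.

How far has the bond making got at that saddle point? The two forming bonds have made 24% of their change in bond order at the transition state, on average: by that measure (under 40% early, over 60% late) it is early; where it lies on the way, in per cent of the stretch, is another measure.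

Do C7-S3 and O9-C5 change together or one after the other? Along the path O9-C5 lags behind C7-S3. Now each bond by its own measure. C7-S3 reaches half of its change at 43% of the stretch of the path in which the bonds change. O9-C5 reaches half of its change at 68% of that stretch. The path runs in one stage.

Now look again at C7-S3 and O9-C5, the two links that join the partners in the new ring. At 76% of the stretch of the path in which the bonds change the electronic energy at B3LYP-D3(BJ)/def2-SVP in the gas phase is 9.8 kcal/mol below the complex of the two partners, with C7-S3 at 1.84 Å (bond order 0.93), O9-C5 at 1.98 Å (0.56).

At 76% of that stretch the path is not yet at its end: the energy there lies 19.1 kcal/mol above the minimum at the product end of the path. The calculation gives a reaction energy in electronic energy between the minima at the two ends of the path at B3LYP-D3(BJ)/def2-SVP in the gas phase that comes to -28.9 kcal/mol. On the same geometries the more reliable ωB97M-V/def2-TZVP gives this step a reaction energy of -39.7 kcal/mol.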